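Which bonds have to be made and broken in `C/[CH:4]=[CH:2]/[CH-:8][N+:1]#[C:7]C1CCCC1>>C[C@@H:4]1[CH:2]=[CH:8][N:1]=[C:7]1C1CCCC1`?

The step drawn here, read from left to right, is a 1,5-electrocyclisation of a C-vinyl nitrile ylide.

C7-C4 is the one new bond, and no bond breaks as drawn.

Which other bonds are drawn differently on the two sides? C2-C4 is double in the reactant and drops to a single bond. C8-C2 rises to a double bond. C7-N1 is triple in the reactant and double in the product.

What is each molecule? The reactant is an open chain that runs from C4 through C2, C8 and N1 to C7. The product is a five-membered ring with one nitrogen atom.

Where do the formal charges stand? In the reactant N1 carries a formal positive charge and C8 a formal negative charge. The product carries no formal charge on any atom.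

What sits at the two ends of the new bond? C4 bears a methyl group and a hydrogen atom, and C7 bears a cyclopentyl group. In the product C4 is a stereocentre, bonded to the methyl group, the hydrogen atom, C2 and C7.

Reaction energies are differences between the reactant and the product, each at its lowest located minimum; both levels are run on one set of geometries, from B3LYP-D3(BJ)/def2-SVP; electronic energies in the gas phase are used throughout.

This step's reaction energy reads -37.7 kcal/mol at B3LYP-D3(BJ)/def2-SVP and -47.6 kcal/mol at ωB97M-V/def2-TZVP, a shift of -9.9 kcal/mol.

In this class, with 145 steps counted, the median shift is -8.9 kcal/mol and eight of ten fall between -9.8 kcal/mol and -7.4 kcal/mol; among those counted, this step lies under that span.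

With a further step of this class in hand, its reaction energy at B3LYP-D3(BJ)/def2-SVP less 8.9 kcal/mol stands for the one at ωB97M-V/def2-TZVP, usually to within 1.5 kcal/mol (how far that span reaches from its median); that margin is on the change of level alone.

Applied to this step, the rule turns -37.7 kcal/mol into -46.6 kcal/mol (less 8.9 kcal/mol); the value computed at ωB97M-V/def2-TZVP is -47.6 kcal/mol; the difference, 1.0 kcal/mol, is inside the margin; the rule aside, 9.9 kcal/mol separates the value at B3LYP-D3(BJ)/def2-SVP from the value at ωB97M-V/def2-TZVP; since the margin is the span's longer side, a step beyond the end nearer the median can still lie inside it.

How often such an estimate holds was counted on some computed cases of the class; for further cases it may hold less often.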